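Question: for the ring closure `CC[CH:9]=[N+:5]=[N-:4].NC(=O)[CH:6]=[CH2:2]>>CC[C@@H:9]1[N:5]=[N:4][C@@H:6](C(N)=O)[CH2:2]1`, how high is the barrier, how long are the two new bonds at the saddle point, and where on the path does the saddle point sit?

The forecaster could see the drawn structures, the list of bonds that change, and the method and medium that were asked for. It could see no energy, no length and no bond order. As drawn, partner A is `CC[CH:9]=[N+:5]=[N-:4]`, which bears N4, N5 and C9, and partner B is `[CH2:2]=[CH:6]C(N)=O`, which bears C2 and C6. C9 carries an ethyl group and one hydrogen, and it is joined to N5, which is joined to the terminal N4. C6 carries the amide group, and C2 is the unsubstituted methylene end of the double bond. The bond C9-C2 forms and the bond N4-C6 forms, so the product holds a ring of five atoms, made of C9, N5, N4, C6 and C2. The reacting atoms form a ring of five atoms at the saddle point as well, with the amide carbonyl group s-cis to the C2-C6 double bond.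

The forecaster reasoned that C9 is the nucleophilic end of its molecule, and it reasoned that the ethyl group adds to this. The amide group was thought to pull electron density out of the alkene and to make C2 its most electrophilic carbon. The forecaster inferred that the main orbital interaction would run from the diazo compound to the alkene. The carbon-carbon contact should therefore be the tighter of the two at the saddle point, while the nitrogen-carbon contact was expected to stay clearly longer. The forecaster thought that charge arising at C6 would be taken up by the neighbouring carbonyl group. The forecaster judged this pair of molecules to be among the more reactive of its kind. The climb was expected to be somewhat raised by the alkyl group on C9. The forecaster pictured long forming bonds and little pyramidalisation at the reacting carbons, and it concluded that the saddle point should lie early.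

Now the computed answer, beginning with geometry. The path has a single stage, and its saddle point is marked by a single imaginary frequency of 391i cm-1. The optimised structure has a C9-C2 distance of 2.17 Å at the transition state. For this bond, the forecast of 2.22 Å for C9-C2 is 0.05 Å longer than the calculated value and counts as a hit. The other new contact appears as an N4-C6 distance of 2.46 Å. The forecast of 2.70 Å for N4-C6 is 0.24 Å longer than the calculated value. For scale, the finished ring shows a C9-C2 distance of 1.54 Å at the product end of the path and an N4-C6 distance of 1.50 Å.

The next question is how far the bonding has changed at that point. A convention is needed here: charges are IAO charges and bond orders are Wiberg bond orders in the IAO basis, at B3LYP-D3(BJ)/def2-SVP. By this count, C9-C2 has made 37% of its change in bond order at the transition state, and N4-C6 has made 22% of its change in bond order. On average the two forming bonds stand at 29% of their change in bond order. The bonds already present are found as C9-N5 with a bond order of 1.27, C2-C6 with a bond order of 1.57 and N5-N4 with a bond order of 2.31. Concerning the place of the saddle point on the path, the blind forecast that the transition state would be early holds: this is an early transition state.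

Charge moves between the two molecules as well: partner A has given up 0.16 e of charge at the transition state. Among the frontier orbitals, the gap from the HOMO of partner B to the LUMO of partner A at B3LYP-D3(BJ)/def2-SVP, 5.7 eV, is larger than the gap from the HOMO of partner A to the LUMO of partner B at B3LYP-D3(BJ)/def2-SVP, 4.7 eV.

Energies come at the end, and they need their convention too: unless something else is named, an energy here is an electronic energy at ωB97X-D/def2-TZVP on geometries from B3LYP-D3(BJ)/def2-SVP in the gas phase, and a barrier is counted from the separated molecules. The whole reaction comes with a -40.9 kcal/mol reaction energy in electronic energy between the separate, relaxed molecules of the two sides at ωB97X-D/def2-TZVP//B3LYP-D3(BJ)/def2-SVP in the gas phase. On the level of the geometries, the 14.0 kcal/mol of electronic energy to distort partner A, the 5.6 kcal/mol of electronic energy to distort partner B and the electronic interaction energy of -16.1 kcal/mol between them add up to the barrier of 3.5 kcal/mol in electronic energy above the separated molecules at B3LYP-D3(BJ)/def2-SVP in the gas phase. The climb that the question asks for is a barrier in electronic energy above the separated molecules at ωB97X-D/def2-TZVP//B3LYP-D3(BJ)/def2-SVP in the gas phase that comes to 8.4 kcal/mol. Against this number, the blind forecast of 11.0 kcal/mol for the barrier in electronic energy above the separated molecules at ωB97X-D/def2-TZVP//B3LYP-D3(BJ)/def2-SVP in the gas phase lies 2.6 kcal/mol over the calculated value.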